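In the first reaction, `FC(F)(F)[C:8]([CH:3]=[C:7]=[O:2])=[O:9].C[C:10]#[CH:6]>>C[c:10]1[c:7](=[O:2])[cH:3][c:8](C(F)(F)F)[o:9][cH:6]1`, a trifluoromethyl group sits on C8, the carbonyl carbon that carries O9. C3 links C8 to C7, and C7 is doubly bonded to O2. In the second reaction the same position holds a 4-pyridyl ring, in the partner `O=C=CC(=O)c1ccncc1`. The alkyne `[CH:6]#[C:10]C` is common to both reactions: C10 carries the methyl group and C6 carries the hydrogen.

Which atoms gain a bond? O9-C6 forms and C7-C10 forms, and these are the two new bonds of the ring. The varied group stands on neither O9 nor C7. It sits on C8, directly beside O9, with C3 between C8 and C7.

What should this one change do to the barrier? The forecaster reasoned that the barrier should fall as the molecule carrying C8 became more electrophilic. The forecaster argued that the decisive early contact would be the alkyne pushing electrons into C7. A trifluoromethyl group on C8 should act as a strong inductive acceptor and should make the whole conjugated chain more electrophilic. A 4-pyridyl ring should withdraw electrons too, but the forecaster thought its conjugation would stabilise the starting molecule. Part of that stabilisation should be lost on the way to the transition state. The forecaster expected the trifluoromethyl member to have the lower barrier and guessed a size for the gap.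

Barriers are counted from the separated molecules; unless something else is named they are given in electronic energy, in the gas phase, at ωB97M-V/def2-TZVP//B3LYP-D3(BJ)/def2-SVP. The blind forecast that the trifluoromethyl member would have the lower barrier holds: the barrier in electronic energy above the separated molecules at ωB97M-V/def2-TZVP//B3LYP-D3(BJ)/def2-SVP in the gas phase for the trifluoromethyl member, 22.8 kcal/mol, is lower than that for the 4-pyridyl member, 24.2 kcal/mol. On the size of the gap, the blind forecast of 2.0 kcal/mol for the gap by which the trifluoromethyl member would lie below the other, both barriers taken in electronic energy above the separated molecules at ωB97M-V/def2-TZVP//B3LYP-D3(BJ)/def2-SVP in the gas phase, came out 0.6 kcal/mol too large, which counts as a hit. Between the two members as computed, the barrier in electronic energy above the separated molecules at ωB97M-V/def2-TZVP//B3LYP-D3(BJ)/def2-SVP in the gas phase of the trifluoromethyl member lies 1.4 kcal/mol below that of the 4-pyridyl member.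

What do the two transition states look like? The bond orders are of Wiberg's kind, in the IAO basis, at B3LYP-D3(BJ)/def2-SVP. The varied group stands beside O9, which brings up O9-C6, and the other new bond to set against it is C7-C10. At the transition state of the trifluoromethyl member, O9-C6 is less advanced than C7-C10. Turning to the other group, C7-C10 is further along than O9-C6 at the transition state of the 4-pyridyl member.

How do the members compare in the progress of these bonds? The two members are about the same in the mean share of their change in bond order that the two forming bonds have made, the share of its change in bond order that O9-C6 has made, the share of its change in bond order that C7-C10 has made and the synchronicity, all at the transition state.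

Where on the path does the saddle point stand? The transition state is early in both members.

Where does the step end? The reaction energy in electronic energy between the separate, relaxed molecules of the two sides at ωB97M-V/def2-TZVP//B3LYP-D3(BJ)/def2-SVP in the gas phase for the 4-pyridyl member, -56.1 kcal/mol, and that for the trifluoromethyl member, -56.3 kcal/mol, are about the same.

One question remains: what do the barriers look like when the energies come from the level of the geometries? There, the barrier in electronic energy above the separated molecules at B3LYP-D3(BJ)/def2-SVP in the gas phase for the 4-pyridyl member, 16.0 kcal/mol, is higher than that for the trifluoromethyl member, 14.6 kcal/mol.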